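We begin with the ring of six reacting atoms at the saddle point, and to read it off we write the step out on the board: `C[CH:8]=[O:5].C/[CH:1]=[N:6]/[CH:3](C)C>>C[CH:8]([OH:5])[CH:1](C)[N:6]=[C:3](C)C`. Going round that ring we meet C8, O5, H3, C3, N6 and C1. On the left stand two molecules. In one, C8 carries a methyl group and is doubly bonded to O5. In the other, C1 carries a methyl group and is doubly bonded to N6, and N6 is joined to C3, which holds two methyl groups and H3. Now we go through the changes. C8-C1 forms, and it joins the two molecules. O5-H3 forms and C3-H3 breaks. C8-O5 drops to a single bond, C1-N6 drops to a single bond, and C3-N6 rises to a double bond. All six changes belong to the same step.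

The saddle point and the minima on both sides are optimised at B3LYP-D3(BJ)/def2-SVP. We then take those geometries as they are and run single points at B3LYP/def2-SVP, M06-2X/def2-TZVP and ωB97M-V/def2-TZVP. How high is this saddle point at each level? How far apart do the numbers lie from one level to another?

We need a convention on the board: barriers are counted from the separated molecules; unless something else is named they are given in electronic energy, in the gas phase, at B3LYP-D3(BJ)/def2-SVP. We take the shifts before the barriers, and we start with the dispersion term. At B3LYP-D3(BJ)/def2-SVP, in electronic energy, the D3(BJ) dispersion term lowers the barrier, counted from the separated molecules, by 7.5 kcal/mol. Next we change method and basis set at once. Set against B3LYP-D3(BJ)/def2-SVP, M06-2X/def2-TZVP//B3LYP-D3(BJ)/def2-SVP raises the barrier, counted from the separated molecules, by 5.7 kcal/mol, both in electronic energy in the gas phase. One more level remains on our list. Set against B3LYP-D3(BJ)/def2-SVP, ωB97M-V/def2-TZVP//B3LYP-D3(BJ)/def2-SVP raises the barrier, counted from the separated molecules, by 8.3 kcal/mol, both in electronic energy in the gas phase.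

With the shifts written down, we put the barriers themselves in a row, in the same order of levels, starting from the geometry's own. Keeping the structures of the saddle point and of the minima on both sides as B3LYP-D3(BJ)/def2-SVP gave them, the barrier in electronic energy above the separated molecules in the gas phase is 27.9 kcal/mol at B3LYP-D3(BJ)/def2-SVP, 35.4 kcal/mol at B3LYP/def2-SVP, 33.6 kcal/mol at M06-2X/def2-TZVP and 36.2 kcal/mol at ωB97M-V/def2-TZVP.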